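The bonds to be made and broken are those that separate the two sides of the drawn reaction, `O=C(C(F)(F)F)[C:3](CCC/[CH:7]=[CH:8]/[CH:2]=[CH2:5])=[CH2:9]>>O=C(C(F)(F)F)[C@:3]12CCC[C@@H:7]1[CH:8]=[CH:2][CH2:5][CH2:9]2`. The step drawn here, read from left to right, is an intramolecular Diels-Alder reaction. Two bonds form, C5-C9 and C7-C3, and no pair of atoms bonded on the left stands unbonded on the right. The left side is one open-chain molecule, a ketone with no ring. Its carbonyl carbon bears a trifluoromethyl group and C3. C3 holds a methylene end, C9, through a double bond, and it also carries a chain of three methylene carbons that ends at C7. The diene runs from C7 through C8 and C2 to C5, with double bonds at C8-C7 and C5-C2 and a single bond at C2-C8. C8-C7 is drawn with the chain and C2 on opposite sides of the double bond. C5 is the methylene end of the diene, and C7 bears one hydrogen. C5-C9 joins two methylene ends, whereas C7-C3 joins the chain's far end to the carbon that bears the acyl group. C8-C7, C5-C2 and C9-C3 each drop to a single bond, and C2-C8 rises to a double bond. The right side is a bicyclic ketone. Its six-membered ring runs through C3, C7, C8, C2, C5 and C9. Its five-membered ring consists of C3, C7 and the three chain carbons, and the two rings share C7-C3. At that shared bond, C3 bears the trifluoroacetyl group and C7 bears a hydrogen. By reaction energy is meant the difference between the reactant and the product, each at its lowest located minimum; one set of geometries, optimised at B3LYP-D3(BJ)/def2-SVP, serves both levels; the comparison is of electronic energies in the gas phase. At B3LYP-D3(BJ)/def2-SVP this step's reaction energy is -26.2 kcal/mol; at B3LYP-D3(BJ)/def2-TZVP it is -20.3 kcal/mol: a shift of +5.9 kcal/mol. For this class (360 counted steps), the median shift is +6.1 kcal/mol, with eight of ten between +5.0 kcal/mol and +7.9 kcal/mol; among those counted, this step lies inside that span. As to a further step of the class, its reaction energy at B3LYP-D3(BJ)/def2-SVP plus 6.1 kcal/mol stands for the one at B3LYP-D3(BJ)/def2-TZVP, allowing 1.8 kcal/mol (how far the span above reaches from its median); it is the shift's spread that the margin measures: how near either level comes to the true value is another matter. On this step: -26.2 kcal/mol plus 6.1 kcal/mol gives -20.1 kcal/mol; at B3LYP-D3(BJ)/def2-TZVP the calculation gives -20.3 kcal/mol; the difference, 0.2 kcal/mol, is inside the margin. B3LYP-D3(BJ)/def2-TZVP puts this step's reaction energy too high: on the same geometries ωB97M-V/def2-TZVP gives -31.0 kcal/mol.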